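`CC(C)/[CH:9]=[S+:5]/[O-:3].C/[CH:7]=[CH:8]\c1ccco1>>CC(C)[C@@H:9]1[S:5][O:3][C@H:8](c2ccco2)[C@@H:7]1C`

`CC(C)/[CH:9]=[S+:5]/[O-:3].CC/[CH:8]=[CH:7]\C>>CC[C@H:8]1[O:3][S:5][C@@H:9](C(C)C)[C@H:7]1C`

One class holds both reactions shown: taken from left to right as drawn, either one is a 1,3-dipolar cycloaddition of a sulfine (a thiocarbonyl oxide) to an alkene.

The single change between the two structures is the group on C8: a 2-furyl ring in the 2-furyl member, an ethyl group in the ethyl member. The left-hand side of each reaction holds the same sulfine, with an isopropyl group and a hydrogen on C9, a double bond C9-S5, and O3 attached to S5. S5 carries a formal positive charge and O3 a formal negative one. Beside the sulfine stands the alkene, with a double bond C7-C8, a methyl group on C7 and the varied group on C8. The right-hand side of each reaction holds one molecule, a five-membered ring of C9, S5, O3, C8 and C7, with no formal charges. Two bonds are new there: C9-C7 and O3-C8. C9-S5 drops to a single bond, and C7-C8 drops to a single bond. The varied group sits directly on C8, an atom whose bonds change, on both sides of each reaction. On the left-hand side C8 is an alkene carbon; on the right-hand side it is the ring carbon bonded to O3.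

Which member has the lower, that is the more negative, reaction energy is said only for differences above 1.0 kcal/mol; reactants and products keep the structures optimised at B3LYP-D3(BJ)/def2-SVP, at whichever level their energy is computed; a reaction energy is, for both members, the difference between the separate, relaxed molecules of the two sides, left-hand side subtracted from right-hand side; gas phase and electronic energy are common to the four reaction energies.

Taken at B3LYP-D3(BJ)/def2-SVP, the reaction energy is -38.3 kcal/mol in the 2-furyl member's case and -45.3 kcal/mol in the ethyl member's; the difference comes to 7.0 kcal/mol, and the lower value belongs to the ethyl member.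

At ωB97M-V/def2-TZVP the 2-furyl member shows a reaction energy of -32.9 kcal/mol, the ethyl member one of -37.4 kcal/mol; the difference comes to 4.5 kcal/mol, and the lower value belongs to the ethyl member.

The difference, the ethyl member's reaction energy less the 2-furyl member's, is what a formal exchange would cost or give: the ethyl member's reaction forwards together with the 2-furyl member's backwards.

As the level changes, the 2-furyl member's reaction energy shifts by +5.4 kcal/mol, the ethyl member's by +7.9 kcal/mol; the difference was -7.0 kcal/mol and becomes -4.5 kcal/mol: a change of 2.5 kcal/mol.

For this class the count runs over 480 pairs, which draw on 376 reactions: 0.8 kcal/mol is the median size of a difference's change, 8.2 kcal/mol that of a reaction energy's shift; in eight pairs out of ten the change is 1.7 kcal/mol or less; 374 pairs can be ranked at B3LYP-D3(BJ)/def2-SVP, and at ωB97M-V/def2-TZVP the ranking is unchanged in 318, reversed in 3 and lost, as too close, in 53; that count includes this pair.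

Looking ahead to the next pair of this class, estimate the difference at ωB97M-V/def2-TZVP by the one at B3LYP-D3(BJ)/def2-SVP; eight times out of ten the two lie within 1.7 kcal/mol; in 318 of the 374 ranked pairs the lower member stays the same; one reaction energy alone shifts by 8.2 kcal/mol in the median, at least double the 0.8 kcal/mol of a difference; agreement between the two settings is counted; the accuracy of either level is a separate matter.

Held against that rule, this pair's difference changes by 2.5 kcal/mol, outside the rule's 1.7 kcal/mol; the ranking is the same both times: the ethyl member lies lower at B3LYP-D3(BJ)/def2-SVP and at ωB97M-V/def2-TZVP.

How often such an estimate holds was counted on some computed cases of the class; for further cases it may hold less often.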